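Bonds to make and unmake in `C[C:1](C)=[C:4]=O.CC(C)[CH:5]=[C:9]=O>>CC(C)[C@@H:5]1[C:4](=O)[C:1](C)(C)[C:9]1=O`: C1-C9 forms and C4-C5 forms. No bond breaks as drawn; C1-C4 drops to a single bond, and C5-C9 drops to a single bond. As drawn, from left to right, this step is a [2+2] cycloaddition of two ketenes to a cyclobutane-1,3-dione.

Worth keeping the atoms straight. The left partner, `C[C:1](C)=[C:4]=O`, is dimethylketene, a cumulated chain of carbon, carbon and oxygen. C1 is its terminal carbon: it bears two methyl groups and no hydrogen, and it is double-bonded to C4. C4 is the central carbon, with C1 on one side and a double bond to oxygen on the other. The right partner, `CC(C)[CH:5]=[C:9]=O`, is isopropylketene, with the same kind of chain. Its terminal carbon, C5, bears one hydrogen and one isopropyl group and is double-bonded to C9. C9 is the central carbon here and carries the second oxygen by a double bond.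

Note the crosswise pairing: C1, a terminal carbon, bonds to C9, a central carbon, and C5, the other terminal carbon, bonds to C4, the other central carbon. Neither new bond joins two terminal carbons or two central carbons.

What is new in `CC(C)[CH:5]1[C:4](=O)[C:1](C)(C)[C:9]1=O` is a four-membered carbon ring. The carbonyl carbons C4 and C9 stand across the ring from each other, and each keeps its oxygen by a double bond. C1 now bears two ring bonds and its two methyl groups; C5 bears two ring bonds, its hydrogen and its isopropyl group.

Both barriers are electronic energies in the gas phase, counted from the separated molecules, on geometries from B3LYP-D3(BJ)/def2-SVP. This step's barrier reads 11.8 kcal/mol at B3LYP-D3(BJ)/def2-SVP and 15.2 kcal/mol at ωB97M-V/def2-TZVP, a move by +3.4 kcal/mol. The class's own record, 99 steps computed alike: a median move of +4.6 kcal/mol, eight of ten from +3.6 kcal/mol to +5.9 kcal/mol: this step lies under the lower end of that span. What to allow for on a next step of this class computed alike: 1.3 kcal/mol around the barrier at B3LYP-D3(BJ)/def2-SVP with the class's median added, as in eight of ten or more of these steps. On this step itself 11.8 kcal/mol with the median added gives 16.4 kcal/mol, 1.2 kcal/mol from the 15.2 kcal/mol at ωB97M-V/def2-TZVP: within that allowance; that allowance is the span's longer side: a step can lie beyond the nearer end of the span and within the allowance; taken as it is, the barrier at B3LYP-D3(BJ)/def2-SVP misses that at ωB97M-V/def2-TZVP by 3.4 kcal/mol; this step is one of the 99 steps counted.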